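In `C/[N+:1]([CH2-:8])=[CH:7]\C#N.C[CH:3]=[CH2:9]>>C[N:1]1[CH2:8][CH2:9][C@H:3](C)[C@@H:7]1C#N`, a cyano group stands on C7 and a methyl group on C3, the two carbons that meet in one of the new bonds. A second methyl group stands on N1, the central atom of the ylide, which lies between C7 and C8. C8 and C9 carry hydrogens alone: each is a methylene end. C7 has one hydrogen beside its cyano group, and C3 has one hydrogen beside its methyl group. As drawn, the ylide is a neutral molecule with separated formal charges, plus on N1 and minus on C8, and N1 has a double bond to C7. The partner is propene, with its double bond between C3, the inner carbon, and C9, the terminal carbon. The step drawn here, read from left to right, is a 1,3-dipolar cycloaddition of an azomethine ylide to an alkene.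

Two bonds form in this step. C7-C3 joins the cyano-bearing carbon of the ylide to the methyl-bearing carbon of propene. C8-C9 joins the two methylene ends. No bond breaks. C3-C9 drops to a single bond. The formal charges on N1 and C8 are absent from the drawn product, in which every ring bond is single. That product is a pyrrolidine, a five-membered ring that runs N1, C8, C9, C3, C7 and back to N1. The ylide supplies three of the ring atoms, N1, C7 and C8, and propene supplies the other two, C3 and C9. All three substituents stay outside the ring, on the atoms that carried them: the methyl group on N1, the methyl group on C3 and the cyano group on C7. C3 and C7 are neighbours in the ring, and each is a stereocentre as drawn, with one hydrogen. C8 and C9 are ring methylene groups. The transition state of this step has the endo shape.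

At B3LYP-D3(BJ)/def2-SVP in the gas phase: electronic energies, counted from the complex of the two partners; a bond's progress is the share made of its change in Wiberg bond order between the path's two ends. 6.0 kcal/mol is the barrier, -45.8 kcal/mol the reaction energy. At the saddle point C7-C3 measures 2.49 Å (bond order 0.24) and C8-C9 measures 2.31 Å (bond order 0.32). On the mean the two forming bonds have come 28% of their way at the saddle point; the 258 steps of its class computed alike show a median of 27%, eight of ten between 20% and 30%: this step lies inside that span. These steps split at their median reaction energy, -43.0 kcal/mol: the more downhill half has its saddle points at a median of 26%, the other half at 27%: within a point of each other: in this class the two halves do not part; this step is of the more downhill half. Three classes computed alike, in the order of their median reaction energies, each with that median and with the median of how far the bonds have come at its saddle points: this step's class, 258 steps: -43.0 kcal/mol, 27%; a [2+2] cycloaddition of two ketenes to a cyclobutane-1,3-dione, 68 steps: -27.8 kcal/mol, 39%; a cheletropic loss of carbon monoxide from a cyclic ketone to a diene, 333 steps: +28.4 kcal/mol, 58%. Eight of ten or more of the steps of this step's class keep within 7 points of its median; allow for as much on a next step of the class. For steps of this kind the more reliable ωB97M-V/def2-TZVP puts the reaction energy about 9 kcal/mol lower than B3LYP-D3(BJ)/def2-SVP does, which would make it about -55 kcal/mol for this step. At ωB97M-V/def2-TZVP the median reaction energy for this step's class would be about -52 kcal/mol in place of -43.0 kcal/mol.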